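`CC(C)/[CH:9]=[S+:3]/[O-:8].C[C:1](C(=O)C(F)(F)F)=[CH2:5]`

C9 carries an isopropyl group and one hydrogen and is bonded to S3, and S3 carries O8. In the other molecule, C1 carries a methyl group and a ketone carbonyl, the carbonyl carbon of that ketone carries a trifluoromethyl group, and C5, at the other end of the double bond, is a methylene end with two hydrogens. The step as drawn: `CC(C)/[CH:9]=[S+:3]/[O-:8].C[C:1](C(=O)C(F)(F)F)=[CH2:5]>>CC(C)[C@@H:9]1[S:3][O:8][CH2:5][C@:1]1(C)C(=O)C(F)(F)F`. The step drawn here, read from left to right, is a 1,3-dipolar cycloaddition of a sulfine (a thiocarbonyl oxide) to an alkene.

The sulfine brings the three-atom unit C9, S3, O8, drawn with a double bond between C9 and S3, a formal positive charge on S3 and a formal negative charge on O8. The alkene brings the two-atom unit C1, C5. The isopropyl, methyl and trifluoromethyl groups and the ketone carbonyl stay as drawn on both sides of the arrow.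

Two new bonds appear between the molecules. C9-C1 forms, joining the carbon end of the sulfine to the alkene carbon that bears the methyl group and the ketone. O8-C5 forms, joining the oxygen end of the sulfine to the methylene end. C9-S3 drops to a single bond, and C1-C5 drops to a single bond.

The product holds a new five-membered ring running C9, S3, O8, C5, C1, and the formal charges on S3 and O8 are gone. C1 now bears four carbon neighbours, and both C1 and C9 are drawn as stereocentres.

Electronic energies in the gas phase, barriers from the complex of the two partners; both levels on geometries from B3LYP-D3(BJ)/def2-SVP. The two molecules first bind to a complex that lies 9.0 kcal/mol below them at B3LYP-D3(BJ)/def2-SVP; from the separated molecules the saddle point stands at 0.5 kcal/mol: the barriers here count from the complex, where the climb starts. The depth of the complex is no sharp number here: in a double-zeta basis close partners borrow each other's basis functions, and that lowers both the complex and the transition state by a few kcal/mol against the separated molecules. At B3LYP-D3(BJ)/def2-SVP this step's barrier is 9.5 kcal/mol, at ωB97M-V/def2-TZVP 16.9 kcal/mol: a move by +7.4 kcal/mol. The 450 steps of its class computed alike show +8.0 kcal/mol in the median for that change, eight of ten between +7.0 kcal/mol and +8.9 kcal/mol: this step lies inside that span. A next step of this class computed alike: its barrier at B3LYP-D3(BJ)/def2-SVP plus the class's median, give or take 1.0 kcal/mol, is what to expect at ωB97M-V/def2-TZVP: it held in eight of ten or more of these steps. On this step itself 9.5 kcal/mol with the median added gives 17.5 kcal/mol, 0.6 kcal/mol from the 16.9 kcal/mol at ωB97M-V/def2-TZVP: within that allowance; without the median added the miss is 7.4 kcal/mol; this step is itself among the 450 steps counted.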